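In the reaction `C[C:5]#[N+:4][CH2-:1].C1CC1[N:6]=[CH2:7]>>C[C:5]1=[N:4][CH2:1][N:6](C2CC2)[CH2:7]1`, the groups on and next to the reacting atoms can be read straight from the drawing. C5 carries a methyl group, C1 is a methylene end drawn with a minus sign, and N4, drawn with a plus sign, stands between these two carbons. In the other molecule, N6 carries a cyclopropyl group and C7 is a methylene end. The step drawn here, read from left to right, is a 1,3-dipolar cycloaddition of a nitrile ylide to an imine. Partner A is `[CH2-:1][N+:4]#[C:5]C`, which bears C1, N4 and C5, and partner B is `[CH2:7]=[N:6]C1CC1`, which bears N6 and C7. The product, `CC1=NCN(C2CC2)C1`, is a five-membered ring.

Two bonds form, C5-C7 and C1-N6, while C7-N6 drops to a single bond and C5-N4 drops from a triple to a double bond. The drawing leaves several matters open. How long are the new bonds at the transition state? What happens to the bonds already present? Which partner gives electrons, and what does it cost to bend each partner into shape? How high is the barrier, and where does the step end?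

The path runs in one stage, and its saddle point has a single imaginary frequency of 307i cm-1. The optimised structure shows C5-C7 at 2.27 Å and C1-N6 at 2.42 Å at the transition state. Beside these stand C5-C7 measuring 1.52 Å at the product end of the path and C1-N6 measuring 1.46 Å.

How far has each new bond come? By bond order is meant the Wiberg bond order in the IAO basis, by charge the IAO charge, at B3LYP-D3(BJ)/def2-SVP. In the calculation, the bond order of C1-N6 at the transition state, 0.22, is smaller than that of C5-C7, 0.30. C5-C7 stands at 31% of its change in bond order at the transition state, and C1-N6 stands at 22% of its change in bond order. The two forming bonds have made 26% of their change in bond order on average, and this is an early transition state. Among the bonds already present, the same structure has a bond order of 1.66 for C7-N6 at the transition state and a bond order of 1.51 for C1-N4.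

Now the question of the electrons, beginning with the frontier orbitals of the separate partners. Here, the gap from the HOMO of partner B to the LUMO of partner A at B3LYP-D3(BJ)/def2-SVP, 6.4 eV, is larger than the gap from the HOMO of partner A to the LUMO of partner B at B3LYP-D3(BJ)/def2-SVP, 5.0 eV. The atoms of the new bond between the partners can be compared next. C1 of partner A has a charge of -0.28 e on C1 at the reactant end of the path and a charge of -0.18 e on C1 at the transition state. N6 of partner B has a charge of -0.24 e on N6 at the reactant end of the path and a charge of -0.31 e on N6 at the transition state.

The remaining questions concern energy. Energies are given in free energy (harmonic, 1 atm) at ωB97M-V/def2-TZVP//B3LYP-D3(BJ)/def2-SVP in the gas phase, unless something else is named, and a barrier is counted from the separated molecules. Bending the two partners into their shapes at the saddle point comes at a price for each, and the interaction between them stands against that price. On the cost, the electronic distortion energy of partner B at B3LYP-D3(BJ)/def2-SVP in the gas phase, 7.3 kcal/mol, is smaller than that of partner A, 11.3 kcal/mol. The balance is this: the 11.3 kcal/mol of electronic energy to distort partner A, the 7.3 kcal/mol of electronic energy to distort partner B and the electronic interaction energy of -13.6 kcal/mol between them add up to the barrier of 5.0 kcal/mol in electronic energy above the separated molecules at B3LYP-D3(BJ)/def2-SVP in the gas phase.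

In free energy, the step has a barrier in free energy (harmonic, 1 atm) above the separated molecules at ωB97M-V/def2-TZVP//B3LYP-D3(BJ)/def2-SVP in the gas phase that comes to 20.6 kcal/mol. It ends with a reaction energy in free energy (harmonic, 1 atm) between the separate, relaxed molecules of the two sides at ωB97M-V/def2-TZVP//B3LYP-D3(BJ)/def2-SVP in the gas phase that comes to -51.0 kcal/mol.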